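The bonds to be made and broken carry their atom labels in this reaction: `CC(=O)[CH:1]=[N+:3]=[N-:7].C/[CH:2]=[CH:6]/[N+](=O)[O-]>>CC(=O)[C@@H:1]1[N:3]=[N:7][C@H:6]([N+](=O)[O-])[C@H:2]1C`. The step drawn here, read from left to right, is a 1,3-dipolar cycloaddition of a diazo compound to an alkene. Two new bonds are needed, C1-C2 and N7-C6. On the other side of the ledger, C1-N3 drops to a single bond and C2-C6 drops to a single bond. No bond is drawn as cut completely, and no atom leaves either molecule.

The diazo compound is `CC(=O)[CH:1]=[N+:3]=[N-:7]`. Its carbon, C1, bears one hydrogen and an acetyl group. C1 is doubly bonded to N3, which carries a formal positive charge, and N3 is doubly bonded in turn to the end nitrogen, N7, which carries a formal negative charge. The alkene is `C/[CH:2]=[CH:6]/[N+](=O)[O-]`, drawn trans. C2 bears a methyl group and one hydrogen; C6 bears a nitro group and one hydrogen. The labels say which end meets which: the diazo carbon C1 joins the methyl-bearing C2, and the end nitrogen N7 joins the nitro-bearing C6. The acetyl, methyl and nitro groups have no bond on the list of changes.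

The product, `CC(=O)[C@@H:1]1[N:3]=[N:7][C@H:6]([N+](=O)[O-])[C@H:2]1C`, is a ring of five atoms, C1, N3, N7, C6 and C2, with a double bond between the two nitrogens, and the formal charges on N3 and N7 are gone. C1 now bears the acetyl group in the ring, C2 the methyl group and C6 the nitro group, and each of these three ring carbons is drawn as a stereocentre with one hydrogen.

On geometries from B3LYP-D3(BJ)/def2-SVP throughout: electronic energies in the gas phase, with barriers from the separated molecules. This step's barrier reads 9.7 kcal/mol at B3LYP-D3(BJ)/def2-SVP and 13.7 kcal/mol at ωB97M-V/def2-TZVP, a move by +4.0 kcal/mol. Among the 633 steps of its class computed alike the median move is +4.0 kcal/mol; between +3.2 kcal/mol and +5.8 kcal/mol lie eight of ten: this step lies inside that span. What to allow for on a next step of this class computed alike: 1.8 kcal/mol around the barrier at B3LYP-D3(BJ)/def2-SVP with the class's median added, as in eight of ten or more of these steps. Tried on this step: 13.7 kcal/mol expected, 13.7 kcal/mol found at ωB97M-V/def2-TZVP: off by 0.0 kcal/mol, inside the allowance.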